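`c1(-c2c(C(=O)/C=C/c3ccc(cc3)Cl)c(OC[CH:4]=[CH2:9])[c:7]c(C)c2C(=O)/C=C/c2ccc(Cl)cc2)ccc(Cl)cc1`

How close do C4 and C7 stand at the transition state of this step, and what does reaching that geometry cost? The reaction is drawn as `c1(-c2c(C(=O)/C=C/c3ccc(cc3)Cl)c(OC[CH:4]=[CH2:9])[c:7]c(C)c2C(=O)/C=C/c2ccc(Cl)cc2)ccc(Cl)cc1>>[C@H:4]1(COc2c(C(=O)/C=C/c3ccc(cc3)Cl)c(-c3ccc(cc3)Cl)c(C(=O)/C=C/c3ccc(cc3)Cl)c(C)[c:7]21)[CH2:9]`. In kind, the step is a five-membered ring closure by an aryl radical on an allyl group. In the reactant, C7 is the arene carbon that bears the unpaired electron. One of its ring neighbours carries the oxygen of the allyl ether, and the other carries a methyl group. The remaining ring positions hold two chlorophenyl-substituted propenoyl groups and a chlorophenyl group. Across the oxygen and one methylene group lies C4, the inner carbon of the terminal alkene, and C9 is its outer carbon. One bond forms, C4-C7, and none is drawn as breaking. C9-C4 turns into a single bond, and C9 appears in the product as a methylene group carrying the unpaired electron. The new ring holds one oxygen and four carbons. Two questions arise: how long is the forming bond at the transition state, and how far has the alkene bond stretched there? The optimised saddle point has C4-C7 at 2.32 Å at the saddle and a C9-C4 distance of 1.34 Å at the saddle. Beside these stand a C9-C4 distance of 1.32 Å at the reactant end of the path and a C9-C4 distance of 1.48 Å at the path's end. The new bond itself comes to a C4-C7 distance of 1.52 Å at the end of the path. How high is the climb to the saddle point? Behind both geometries and energies stands OrbMol v2, which is a neural network potential. Here, energies are gas-phase electronic energy, measured from the reactant-side minimum. The ring closure comes with a barrier of 2.4 kcal/mol. Where does the step finish in energy? The computation returns a -33.0 kcal/mol reaction energy, from one end of the path to the other. A single initial conformer lies behind the barrier. The potential approximates ωB97M-V with def2-TZVPD.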